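Question: what barrier does the step `C=[C:7]1C[N:4](O)[CH2:5][O:9]1>>[O:9]=[CH2:5].C=[C:7]1C[N:4]1O` have in two kinds of calculation, and what is to be allowed for on a next step of its kind?

The bonds to make and break are these: N4-C7 forms, C7-O9 and C5-N4 break, and C5-O9 rises to a double bond. In this step a carbon-nitrogen bond forms, a carbon-nitrogen bond breaks, a carbon-oxygen bond breaks and a carbon-oxygen single bond becomes a double bond; the steps of its class, steps that start from one molecule, taken from two public data sets and computed anew, all share this pattern of bonds between the same elements. The sorting looks at the changing bonds and at which of them share an atom, at nothing beyond in the molecule; the members hold up to 10 non-hydrogen atoms.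

The reactant `C=[C:7]1C[N:4](O)[CH2:5][O:9]1` is one neutral molecule built on a five-membered ring of C7, O9, C5, N4 and an unlabelled methylene carbon. C7 stands between O9 and that ring methylene, and outside the ring it carries a methylene group by a carbon-carbon double bond. N4 stands between the ring methylene and C5, and it carries a hydroxyl group. C5 is a methylene carbon that links N4 to O9. At the saddle point N4, C5, O9 and C7 form a ring of four atoms. Two molecules come out of the step. One is formaldehyde `[CH2:5]=[O:9]`, in which C5 bears O9 and two hydrogens. The other is `C=[C:7]1C[N:4]1O`, with a new three-membered ring of N4, C7 and the unlabelled methylene carbon; in it C7 bears N4 where it bore O9, and N4 bears C7 where it bore C5.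

Electronic energies in the gas phase, barriers from the minimum at the reactant end of the path; both levels on geometries from B3LYP-D3(BJ)/def2-SVP. From B3LYP-D3(BJ)/def2-SVP to ωB97M-V/def2-TZVP this step's barrier goes from 83.9 kcal/mol to 85.8 kcal/mol: by +1.9 kcal/mol. Over 128 steps of the class, computed alike, that change has a median of +1.0 kcal/mol; its middle eight tenths run from -1.4 kcal/mol to +4.9 kcal/mol: this step lies inside that span. A median move of +1.0 kcal/mol is less than the scatter around it: the allowance counts for more than the median; for a next step of this class computed alike, add the class's median to its barrier at B3LYP-D3(BJ)/def2-SVP and allow 3.9 kcal/mol either way for the barrier at ωB97M-V/def2-TZVP: the sum lay that near in eight of ten or more of the steps counted. This step's own barriers, 83.9 kcal/mol at B3LYP-D3(BJ)/def2-SVP and 85.8 kcal/mol at ωB97M-V/def2-TZVP, differ by 1.9 kcal/mol; adding the median gives 84.9 kcal/mol and leaves 0.9 kcal/mol: within the allowance. This step is one of the 128 steps counted.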